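Methyl groups sit on three of the reacting atoms in `C[C:2]#[N+:7][CH2-:5].C/[CH:1]=[N:8]/C>>C[C:2]1=[N:7][CH2:5][N:8](C)[C@H:1]1C`. The step drawn here, read from left to right, is a 1,3-dipolar cycloaddition of a nitrile ylide to an imine. In the ylide, a methyl group sits on C2, which is triple-bonded to N7, the atom with the formal positive charge. The other neighbour of N7 is C5, a methylene end with the formal negative charge. In the imine, C1 bears a methyl group and one hydrogen and is double-bonded to N8, which bears the third methyl group. The new bond C2-C1 forms between the two carbon ends, and the new bond C5-N8 closes a five-membered ring. C1-N8 drops to a single bond. The carbon-nitrogen triple bond of the ylide is drawn double in the product, where neither formal charge remains. C1 is drawn as a stereocentre in the product. As its zero a barrier has the separated molecules; the structures are the gas-phase ones throughout, and a solvent model is laid on them in single-point calculations; one level serves throughout, B3LYP-D3(BJ)/def2-SVP, and the energies are electronic. The barrier of this step is 4.7 kcal/mol in the gas phase, 5.6 kcal/mol in a conductor-like polarizable continuum model of toluene: the change of medium shifts the barrier by +0.9 kcal/mol. Across the 31 steps counted in this class, the shift of the barrier has +0.9 kcal/mol as its median and +0.4 kcal/mol to +1.6 kcal/mol as the span of eight in ten; this step is one of the counted; it lies within that span. Turning to a further step of this class, add 0.9 kcal/mol to the value in the gas phase, and the result estimates that step's barrier in the conductor-like model of toluene; the margin that goes with the estimate is 0.7 kcal/mol (so far does the span reach from its median); that margin is on the change of medium alone; at 0.7 kcal/mol the margin is over half of the median's 0.9 kcal/mol: the rule says which way the barrier shifts rather than how far. Put to this step, the rule gives 4.7 kcal/mol plus 0.9 kcal/mol, or 5.6 kcal/mol: to the tenth the barrier computed in the conductor-like model of toluene; had nothing been added, 0.9 kcal/mol would lie between the two.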